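`C[Se@:3](=[O:9])[C:6](C)(C)[CH2:2]CC1CC1>>C[Se:3][OH:9].C[C:6](C)=[CH:2]CC1CC1`

`C[Se@:3](=[O:9])[C:6](C)(C)[CH2:2]CC(F)(F)F>>C[Se:3][OH:9].C[C:6](C)=[CH:2]CC(F)(F)F`

Read from left to right, both reactions drawn here are of one class: each is a selenoxide syn elimination.

One thing differs between the two drawings: the group at the end of the chain. The cyclopropyl member ends in a cyclopropyl group, a three-membered carbon ring; the trifluoromethyl member ends in a trifluoromethyl group, one carbon carrying three fluorines. Everything else is shared, so I'll go through it once. Each reactant is a selenoxide: selenium Se3 carries a methyl group, oxygen O9 and carbon C6. C6 has two methyl groups of its own and is bonded to C2, a methylene carbon with H2 as one of its hydrogens. From C2 the chain runs to one further methylene carbon, unlabelled, and that carbon holds the varied group. So the group sits further off: on no reacting atom, but on a neighbour of one.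

In both reactions the H2-O9 bond forms, H2-C2 and C6-Se3 break, C2-C6 rises to a double bond, and Se3-O9 drops to a single bond. O9 stays on Se3. Each reaction gives two products. One is common to both: the methyl group on Se3, with O9 now carrying the former H2. The other is an alkene with C6 doubly bonded to C2, two methyl groups on C6, and the varied group still in its place on the methylene carbon attached to C2.

All barriers here come from one level, B3LYP-D3(BJ)/def2-SVP, in the gas phase; the geometries come from B3LYP-D3(BJ)/def2-SVP for both kinds of energy, the harmonic frequencies from the same level; the two barriers have the same kind of zero: the reactant at its lowest located minimum; no lower barrier is named where the two lie within 1.0 kcal/mol; for the free energies every molecule counts as an ideal gas at 1 atm and 298.15 K.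

The barriers in electronic energy are 15.8 kcal/mol for the cyclopropyl member and 17.3 kcal/mol for the trifluoromethyl member: the cyclopropyl member has the lower barrier, by 1.5 kcal/mol.

The cyclopropyl member's barrier stands at 11.7 kcal/mol and the trifluoromethyl member's at 13.2 kcal/mol in free energy: the cyclopropyl member has the lower barrier, by 1.5 kcal/mol.

Between electronic energy and free energy the two barriers move by -4.1 kcal/mol (the cyclopropyl member) and -4.1 kcal/mol (the trifluoromethyl member); the gap, the trifluoromethyl member's barrier less the cyclopropyl member's, stays at +1.5 kcal/mol: unchanged to the tenth.

For the 76 pairs counted in this class, which 74 reactions make up, the same change of the kind of energy moves a barrier by 3.9 kcal/mol in the median and a pair's gap by 0.4 kcal/mol, sizes without sign; eight of ten gaps move by 0.9 kcal/mol or less; taken over the 50 pairs whose gap is called in electronic energy: the same order in free energy in 40, the other order in 1, too close to call in 9; this pair is among those counted.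

For a further pair of this class, what the gap is in electronic energy serves as the estimate in free energy, and eight of ten stay within 0.9 kcal/mol of that; a barrier by itself moves by 3.9 kcal/mol in the median, at least twice as far as a gap (0.4 kcal/mol); none of these numbers says how accurate the harmonic treatment is.

For this pair the gap's move is 0.0 kcal/mol: within the 0.9 kcal/mol that covers eight cases of ten; the pair's order holds: the cyclopropyl member has the lower barrier in electronic energy and in free energy.

How often such an estimate holds was counted on some computed cases of the class; for further cases it may hold less often.

Outside that comparison, on the same geometries, the more reliable ωB97M-V/def2-TZVP gives electronic barriers of 24.4 kcal/mol for the cyclopropyl member and 25.1 kcal/mol for the trifluoromethyl member.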